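`C/[C:1](N)=[C:5](/O)[C:4](N)=[O:6]`

One bond has to be made: C1-O6 forms. Nothing is broken outright. Around that new bond three others shift as drawn: C5-C1 drops to a single bond, C5-C4 rises to a double bond, and C4-O6 drops to a single bond.

The starting material is `C/[C:1](N)=[C:5](/O)[C:4](N)=[O:6]`. C1 carries a methyl group and an amino group and is doubly bonded to C5. C5 carries a hydroxyl group and is singly bonded to C4, the carbon of an amide group whose oxygen is O6. So the four atoms C1, C5, C4 and O6 make a chain with alternating double and single bonds. Joining the two ends of that chain gives `C[C:1]1(N)[O:6][C:4](N)=[C:5]1O`, a ring of four atoms made up of three carbons and one oxygen. In this product C1 has four single bonds: to the methyl group, the amino group, O6 and C5. The double bond now lies inside the ring, and C4 keeps its amino group.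

For somebody who wants to make such a ring, the drawing leaves several things open. How high is the barrier? Where on the way does the transition state lie? Do the four bonds change in one go or in separate stages? How long is C1-O6 at each end of the stretch where the bonds change?

Two conventions come in at this point. For the energies, what follows is electronic energy at B3LYP-D3(BJ)/def2-SVP in the gas phase wherever nothing else is named, with each barrier counted from the minimum at the reactant end of the path. For the bonding, the charges are IAO charges and the bond orders are of Wiberg's kind, in the IAO basis.

Start at the reactant end of that stretch and look at the gap between the two chain ends. The calculation gives the following there: 1% into the stretch of the path in which the bonds change, the electronic energy at B3LYP-D3(BJ)/def2-SVP in the gas phase stands at 40.5 kcal/mol above the minimum at the reactant end of the path; C1-O6 is 2.38 Å long (bond order 0.07).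

The next thing to look at is the top of the path and the gap between the chain ends at that place. According to the calculation, the transition state comes at 64% of the stretch of the path in which the bonds change. At that place, 64% into the stretch of the path in which the bonds change, the electronic energy at B3LYP-D3(BJ)/def2-SVP in the gas phase stands at 51.1 kcal/mol above the minimum at the reactant end of the path; C1-O6 is 1.91 Å long (bond order 0.44). On the question of position, judged by how far the bond changes have come, the transition state is central. As a marker for the new bond itself, C1-O6 reaches half of its change at 58% of the stretch of the path in which the bonds change. On the question of stages, the calculation finds that along the path the bonds change in one stage.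

Now the cost of the ring closure. The calculation gives a barrier of 51.1 kcal/mol in electronic energy above the minimum at the reactant end of the path at B3LYP-D3(BJ)/def2-SVP in the gas phase. A second method on the same geometries gives a barrier of 47.8 kcal/mol in electronic energy above the minimum at the reactant end of the path at ωB97M-V/def2-TZVP//B3LYP-D3(BJ)/def2-SVP in the gas phase.

What remains is the product end of the stretch, where the ring of four atoms is drawn as closed. The things to look at there are again the length of the new carbon-oxygen bond, its bond order, and the energy. The calculation shows that 98% into the stretch of the path in which the bonds change, the electronic energy at B3LYP-D3(BJ)/def2-SVP in the gas phase stands at 48.8 kcal/mol above the minimum at the reactant end of the path; C1-O6 is 1.61 Å long (bond order 0.71).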